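I read the groups straight off the drawing: `CO[C@@H:8]1[C:9](=O)[CH:1]=[C:5]1O[Si](C)(C)C>>CO/[CH:8]=[C:5](\O[Si](C)(C)C)[CH:1]=[C:9]=O`. On the left, C8 carries a methoxy group and a hydrogen. C9, bonded to C8, is a carbonyl carbon. C5, the other neighbour of C8, carries a trimethylsilyloxy group. C1 carries a hydrogen and shares a double bond with C5. The ring has four carbons. On the right, the ring is gone: C8, C5, C1 and C9 form an open chain, with the oxygen still on C9.

I go bond by bond. C9-C8 breaks. C5-C8 rises to a double bond. C9-C1 rises to a double bond. C1-C5 drops to a single bond. The methoxy group stays on C8, and the trimethylsilyloxy group stays on C5.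

The step drawn here, read from left to right, is an electrocyclic ring opening of a cyclobutenone to a vinylketene.

The saddle point and the minima on both sides are optimised at B3LYP-D3(BJ)/def2-SVP, and I keep those geometries throughout. Two things are open. How high is the barrier of this step? And how much does that number differ from level to level?

I fix the convention here: energies are given in electronic energy at B3LYP-D3(BJ)/def2-SVP in the gas phase, unless something else is named, and a barrier is counted from the reactant at its lowest located minimum.

I take the shifts now, one level at a time. Set against B3LYP-D3(BJ)/def2-SVP, M06-2X/6-311+G(d,p)//B3LYP-D3(BJ)/def2-SVP raises the barrier, counted from the reactant at its lowest located minimum, by 2.5 kcal/mol, both in electronic energy in the gas phase. I keep that functional and change the basis set. Set against B3LYP-D3(BJ)/def2-SVP, M06-2X/def2-TZVP//B3LYP-D3(BJ)/def2-SVP raises the barrier, counted from the reactant at its lowest located minimum, by 2.3 kcal/mol, both in electronic energy in the gas phase. Then I turn to the remaining level, with a functional of its own and the basis set of the geometry. Set against B3LYP-D3(BJ)/def2-SVP, PBE0-D3(BJ)/def2-SVP//B3LYP-D3(BJ)/def2-SVP raises the barrier, counted from the reactant at its lowest located minimum, by 2.6 kcal/mol, both in electronic energy in the gas phase.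

With the shifts settled, I write down the barriers themselves, in the same order. On the geometries optimised at B3LYP-D3(BJ)/def2-SVP, the saddle point's and those of the minima on both sides, the barrier in electronic energy above the reactant at its lowest located minimum in the gas phase comes to 24.1 kcal/mol at B3LYP-D3(BJ)/def2-SVP, 26.6 kcal/mol at M06-2X/6-311+G(d,p), 26.4 kcal/mol at M06-2X/def2-TZVP and 26.7 kcal/mol at PBE0-D3(BJ)/def2-SVP.

One question is left: what lies between the two ends of the step at each level? I stay with the same order. The step carries a 2.8 kcal/mol reaction energy in electronic energy between the separate, relaxed molecules of the two sides at B3LYP-D3(BJ)/def2-SVP in the gas phase. Next comes a 3.7 kcal/mol reaction energy in electronic energy between the separate, relaxed molecules of the two sides at M06-2X/6-311+G(d,p)//B3LYP-D3(BJ)/def2-SVP in the gas phase. The next level brings a 3.1 kcal/mol reaction energy in electronic energy between the separate, relaxed molecules of the two sides at M06-2X/def2-TZVP//B3LYP-D3(BJ)/def2-SVP in the gas phase. The final level brings a 7.8 kcal/mol reaction energy in electronic energy between the separate, relaxed molecules of the two sides at PBE0-D3(BJ)/def2-SVP//B3LYP-D3(BJ)/def2-SVP in the gas phase.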